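`COC(=O)C[C:2]1=[C:5](C(=O)OC)[C@H:6]2O[C@@H:4]1[CH:1]=[CH:9]2`

The bonds to account for are C6-C9 and C4-C1, in this reaction: `COC(=O)C[C:2]1=[C:5](C(=O)OC)[C@H:6]2O[C@@H:4]1[CH:1]=[CH:9]2>>COC(=O)C[c:2]1[c:5](C(=O)OC)[cH:6]o[cH:4]1.[CH:9]#[CH:1]`. The step drawn here, read from left to right, is a retro-Diels-Alder loss of an alkyne from a 7-oxanorbornadiene to a furan.

The left side is one neutral molecule, a six-membered carbon ring with a single oxygen atom bridging across it from C6 to C4. C6 and C4 are the two bridgehead carbons, and each carries one hydrogen. The six-membered ring has two double bonds, C5-C2 and C1-C9. C5 bears a methyl ester group directly on the ring. C2 bears a methylene carbon, and that carbon carries a second methyl ester group. C1 and C9 bear one hydrogen each. The right side is two neutral molecules: a furan, `COC(=O)C[c:2]1[cH:4]o[cH:6][c:5]1C(=O)OC`, and acetylene, `[CH:9]#[CH:1]`. Every atom of the reactant is found in one of these two. Two bonds break, C6-C9 and C4-C1, and these two breaks cut the two-carbon unit away from the ring. No bond is drawn between atoms that were apart in the reactant. C1-C9 rises to a triple bond, and those two carbons with their hydrogens make up the acetylene. The ring that remains has five members, four carbons and the oxygen. With the furan written with two double bonds, C6-C5 rises to a double bond, C2-C4 rises to a double bond, and C5-C2 drops to a single bond.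

Energies, geometries and harmonic frequencies alike come from B3LYP-D3(BJ)/def2-SVP, gas phase; the two reaction energies told here are taken between the separate, relaxed molecules of the two sides, as the product side's energy less the reactant side's; in this class one molecule becomes two; free energies are for ideal gases at 298.15 K, each species at 1 atm. For this step the calculation gives a reaction energy of 17.1 kcal/mol in electronic energy and of 2.5 kcal/mol in free energy: its correction is -14.6 kcal/mol. The entropy term alone comes to -11.9 kcal/mol: two molecules move and turn freely where one did, and what was vibration is now free motion; beside the entropy term stands -2.7 kcal/mol of zero-point energy and thermal enthalpy. Over 8,144 computed steps of every class in which one molecule becomes two (up to 24 non-hydrogen atoms), the middle one of the corrections is -15.1 kcal/mol; four in five stay between -17.1 kcal/mol and -13.3 kcal/mol; for a similar step of a class not counted here: take 15.1 kcal/mol off its electronic reaction energy; margin 2.0 kcal/mol. That margin comes from the steps counted, most of which lose a small molecule, and does not hold for every class: many steps that split a molecule take off about 18 kcal/mol. Narrowed to this class (242 counted steps) the median correction is -15.6 kcal/mol and four in five fall between -17.3 kcal/mol and -14.8 kcal/mol; this step's own correction lies over that range. With the class known, take 15.6 kcal/mol off a further step's electronic reaction energy to get the one in free energy, with a margin of 1.7 kcal/mol, that range's farthest reach from its median; both margins are on the correction between the two kinds of energy, neither on the level's own error. For this step the count of molecules alone leads to 2.0 kcal/mol, the calculation to 2.5 kcal/mol: a gap of 0.5 kcal/mol, inside the count's margin of 2.0 kcal/mol. With the class known, 17.1 kcal/mol less 15.6 kcal/mol comes to 1.5 kcal/mol, which leaves 1.0 kcal/mol to the computed 2.5 kcal/mol, inside the class's margin of 1.7 kcal/mol; the nearer estimate is the coarser one; since the class's margin is the longer side of the class's range, a step beyond the end nearer the median can still lie inside that margin.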